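Let us begin with what the two paths share. You have the same two molecules in front of you, `C/[CH:7]=[N+:8](/C)[O-:1]` and `C[C:6]#[C:5]c1cccnc1`, and both paths end in a ring. Keep the labels in view, because everything below hangs on them. Take the molecule with the charges. C7 carries a methyl group and a hydrogen and is double-bonded to N8, and N8 bears a positive formal charge, a methyl group and O1, the oxygen with the negative formal charge. In its partner, C5 and C6 are joined by a triple bond, with the pyridine ring on C5 and a methyl group on C6.

What must happen? C7 and O1 each take one carbon of that triple bond as a new partner, and a ring of five atoms closes. In either product C7-N8 drops to a single bond, the link between C5 and C6 stays in the ring as a double bond, and both formal charges are gone.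

Where, then, is the fork? It lies in which carbon goes to which atom. On path 2, C7-C5 and O1-C6 form, giving `C[C:6]1=[C:5](c2cccnc2)[C@@H:7](C)[N:8](C)[O:1]1`, with the pyridine ring on the carbon bound to C7. On path 1, C7-C6 and O1-C5 form, giving `C[C:6]1=[C:5](c2cccnc2)[O:1][N:8](C)[C@@H:7]1C`, with the pyridine ring on the carbon bound to O1. Read the two products side by side: the ring holds the same five atoms, and the difference lies in where the pyridine ring and the methyl group stand on the new double bond. Two questions are open for you. Which path has the smaller barrier? And how do the two transition states differ in the way their new bonds grow?

Take path 2 now. At its saddle point the reacting atoms form a ring of five atoms, and the optimised structure shows lengths of 2.25 Å for C7-C5 and 2.04 Å for O1-C6 at the transition state of path 2. One convention for what comes next: bond orders are Wiberg bond orders in the IAO basis, at B3LYP-D3(BJ)/def2-SVP. How far have the two new bonds come? On average the two forming bonds stand at 32% of their change in bond order at the transition state of path 2.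

Turn to path 1. Its saddle point also holds a ring of five atoms, and here the calculation finds lengths of 2.18 Å for C7-C6 and 2.18 Å for O1-C5 at the transition state of path 1. And the progress of its bonds? On average the two forming bonds stand at 31% of their change in bond order.

Now for the energies, and you need their convention in plain view: the level is ωB97M-V/def2-TZVP//B3LYP-D3(BJ)/def2-SVP in the gas phase, the energies are given in electronic energy and a barrier is counted from the separated molecules, unless something else is named. How high is each barrier? From path 2 to path 1 the barrier in electronic energy above the separated molecules at ωB97M-V/def2-TZVP//B3LYP-D3(BJ)/def2-SVP in the gas phase goes up by 1.8 kcal/mol, from 14.2 kcal/mol to 16.0 kcal/mol. On the fork itself, path 2 is favoured over path 1, of the paths computed.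

What sets the two transition states apart? Take one question at a time. Do the forming bonds differ in how far they have come? The mean share of their change in bond order that the two forming bonds have made at the transition state of path 2, 32%, and that at the transition state of path 1, 31%, are about the same. Next comes the balance between the two new bonds inside each structure. How evenly do they grow? The synchronicity at the transition state of path 2, 0.97, is larger than that at the transition state of path 1, 0.89. Which of C7-C5 and O1-C6 has come further on path 2? At the transition state of path 2, O1-C6 and C7-C5 are about equally far along. And where do these structures sit on the way from the starting molecules to the ring? The transition state is early in both paths.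

What about the two products? The reaction energy in electronic energy between the separate, relaxed molecules of the two sides at ωB97M-V/def2-TZVP//B3LYP-D3(BJ)/def2-SVP in the gas phase on path 1, -46.2 kcal/mol, is higher than that on path 2, -48.5 kcal/mol. One thing remains for you to weigh, the barriers from the method that produced the geometries. The barrier in electronic energy above the separated molecules at B3LYP-D3(BJ)/def2-SVP in the gas phase on path 1, 10.7 kcal/mol, is higher than that on path 2, 9.5 kcal/mol.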